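`C/[N:5]=[N+:4](\C)[N-:9]C(=O)C(F)(F)F.COC[CH:2]=[CH2:1]>>COC[C@H:2]1[N:9](C(=O)C(F)(F)F)[N:4](C)[N:5](C)[CH2:1]1`

`CC(=O)[N-:9]/[N+:4](C)=[N:5]/C.COC[CH:2]=[CH2:1]>>COC[C@H:2]1[N:9](C(C)=O)[N:4](C)[N:5](C)[CH2:1]1`

One class holds both reactions shown: taken from left to right as drawn, either one is a 1,3-dipolar cycloaddition of an azimine to an alkene.

The trifluoroacetyl member and the acetyl member have the same alkene and the same chain of three nitrogen atoms on their left-hand sides. Each left-hand side holds two molecules. One is the alkene, with C1 as its methylene end and C2 bearing the methoxymethyl group. The other is an azimine in which N5 is doubly bonded to N4, N4 bears the formal positive charge, and N9, attached to N4, bears the formal negative charge. Each right-hand side holds one molecule with no formal charges, a ring of five atoms that runs C1, C2, N9, N4, N5 and back to C1. Two bonds stand on the right-hand side that the left-hand side has not, in both members: N5-C1 and N9-C2. No bond is gone entirely. C1-C2 drops to a single bond, and N5-N4 drops to a single bond.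

The one group changed is the group on N9: a trifluoroacetyl group in the trifluoroacetyl member, an acetyl group in the acetyl member. Its carbonyl carbon is bonded directly to N9 on both sides of each reaction, and N9 is an atom whose bonds change. The atoms that distinguish the two groups, three fluorines in one and three hydrogens in the other, stand further off, on the carbon bonded to that carbonyl carbon.

A reaction energy is, for both members, the difference between the separate, relaxed molecules of the two sides, left-hand side subtracted from right-hand side; reaction energies are ranked with their signs, the more negative being the lower, and not ranked at 1.0 kcal/mol or less apart; only the kind of energy changes; level and medium stay B3LYP-D3(BJ)/def2-SVP and the gas phase; the structures of reactants and products were optimised once, at B3LYP-D3(BJ)/def2-SVP, and their harmonic frequencies come from that level too; each free energy is that of ideal gases at 1 atm and 298.15 K; a product that is one molecule has less free motion than the two reactants had, and only the free energy counts that loss of entropy. In electronic energy, -51.5 kcal/mol is computed as the reaction energy of the trifluoroacetyl member, -52.1 kcal/mol as that of the acetyl member, 0.6 kcal/mol from each other: no lower member is named. The trifluoroacetyl member's reaction energy in free energy amounts to -31.6 kcal/mol, the acetyl member's to -33.0 kcal/mol, so that the acetyl member lies 1.4 kcal/mol lower. Run the acetyl member's reaction forwards and the trifluoroacetyl member's backwards, on paper: the energy of that exchange is the acetyl member's reaction energy less the trifluoroacetyl member's. The trifluoroacetyl member's reaction energy shifts by +19.9 kcal/mol between electronic energy and free energy; the acetyl member's shifts by +19.1 kcal/mol: the difference goes from -0.6 kcal/mol to -1.4 kcal/mol, a change of 0.8 kcal/mol. For 289 counted pairs from 214 reactions of the class, 0.6 kcal/mol is the median size of a difference's change, 19.2 kcal/mol that of a reaction energy's shift; in eight pairs out of ten the change is 1.0 kcal/mol or less; a lower member is named in electronic energy in 224 pairs; in free energy that member stays lower in 208, gives way in none, and the call is too close in 16; the pairs counted for the class include this pair. On a further pair from this class, take the difference in free energy to be its value in electronic energy: within 1.0 kcal/mol of that value eight times out of ten; the ranking is kept in 208 of 224 ranked pairs; single reaction energies are shifted at least twice as much, 19.2 kcal/mol against 0.6 kcal/mol in the median; the counts compare one setting with the other and give no verdict on the harmonic treatment. Held against that rule, this pair's difference changes by 0.8 kcal/mol, within the rule's 1.0 kcal/mol; no ranking can be given in electronic energy; in free energy the acetyl member is the lower.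

How often such an estimate holds was counted on some computed cases of the class; for further cases it may hold less often.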